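The question is which bonds change in the step `C[C:8](=O)[N:6](C)[CH:1](C)CO>>C/[N:6]=[C:1](\C)CO.C[CH:8]=O`, how far its barrier depends on the kind of calculation, and what that allows for on a next step of its class. The reactant `C[C:8](=O)[N:6](C)[CH:1](C)CO` is a tertiary amide. Its nitrogen, N6, bears three carbon groups: the acetyl carbon C8, a methyl group and C1. C1 has four different neighbours: N6, H1, a methyl group and a hydroxymethyl group. C8 carries a methyl group and the carbonyl oxygen beside its bond to N6. This amide goes in one step to two molecules, `C/N=C(\C)CO` and `CC=O`. The steps of its class are taken from two public data sets and computed anew: those in which the same pattern of bonds between the same elements forms, breaks and changes in order.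

The answer starts at H1, the hydrogen on C1. In this step C1-H1 breaks and C8-H1 forms: H1 passes from C1 to the acetyl carbon C8. N6-C8 breaks as well, and the acetyl group parts from the nitrogen. Two bonds break and one forms. The four atoms C1, H1, C8 and N6 carry all these changes, and at the saddle point these reacting atoms form a ring of four atoms. The hydroxymethyl group on C1, both methyl groups on the reacting carbons and the carbonyl oxygen on C8 stand in the products where they stood in the reactant. The hydroxyl group keeps its hydrogen. C1-N6 rises to a double bond, and the new imine has C1 bearing its methyl and hydroxymethyl groups, with N6 bearing its methyl group. C8 now bears the former H1 in place of N6, and that carbon is the aldehyde carbon of acetaldehyde.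

Barriers from the minimum at the reactant end of the path, in electronic energy, in the gas phase, on geometries optimised at B3LYP-D3(BJ)/def2-SVP. From M06-2X/def2-TZVP to ωB97M-V/def2-TZVP this step's barrier goes from 81.2 kcal/mol to 80.2 kcal/mol: by -1.0 kcal/mol. For that change the class's median is -1.1 kcal/mol over 86 steps computed alike; eight of ten lie between -2.0 kcal/mol and -0.3 kcal/mol; this step lies inside that span. A next step of this class computed alike: its barrier at M06-2X/def2-TZVP plus the class's median, give or take 0.9 kcal/mol, is what to expect at ωB97M-V/def2-TZVP: it held in eight of ten or more of these steps. This step's own sum, 80.1 kcal/mol, misses its barrier at ωB97M-V/def2-TZVP by 0.1 kcal/mol: within the allowance; without the median added the miss is 1.0 kcal/mol; this step is itself among the 86 steps counted.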